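Look at the drawing with me: `C1CC([C:2]#[N+:1][S-:7])C1.CS[CH:9]=[CH2:4]>>CS[C@@H:9]1[C:2](C2CCC2)=[N:1][S:7][CH2:4]1`. What sits at the reacting atoms? On the left, C2 carries a cyclobutyl ring and C9 carries a methylthio group. As drawn, from left to right, this step is a 1,3-dipolar cycloaddition of a nitrile sulfide to an alkene.

What is each molecule? The nitrile sulfide is a chain of three atoms, C2, N1 and S7, with a triple bond between C2 and N1, a formal plus charge on N1 and a formal minus charge on S7. Its partner is methyl vinyl sulfide: the double bond joins C9, which bears the methylthio sulfur and one hydrogen, to C4, a methylene end. And on the right? One neutral molecule, a five-membered ring of C9, C2, N1, S7 and C4. Which bonds are new? Two bonds form: C2-C9 joins the nitrile carbon to the sulfur-bearing alkene carbon, and S7-C4 joins the terminal sulfur to the methylene end. What is gone? C9-C4 drops to a single bond, C2-N1 drops to a double bond, and the two formal charges are gone as well. C9 now holds four different groups, and the product is drawn with one defined configuration there.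

Electronic energies in the gas phase are used throughout; the two levels differ in how the energy is computed, not in the structures: the geometries are those of B3LYP-D3(BJ)/def2-SVP; reaction energies are differences between the separate, relaxed molecules of the two sides. This step's reaction energy reads -44.0 kcal/mol at B3LYP-D3(BJ)/def2-SVP and -39.3 kcal/mol at B3LYP-D3(BJ)/def2-TZVP; that is a shift of +4.7 kcal/mol. For this class (792 counted steps), the median shift is +3.6 kcal/mol, with eight of ten between +2.7 kcal/mol and +4.7 kcal/mol; this step, one of those counted, lies at the upper end of that span. For a further step in this class, the estimate of the reaction energy at B3LYP-D3(BJ)/def2-TZVP is the value at B3LYP-D3(BJ)/def2-SVP plus 3.6 kcal/mol, usually to within 1.1 kcal/mol (how far that span reaches from its median); what the margin covers is the shift's spread among the counted steps, not the error of either level. Worked on this step, -44.0 kcal/mol plus 3.6 kcal/mol makes -40.4 kcal/mol; the value computed at B3LYP-D3(BJ)/def2-TZVP is -39.3 kcal/mol, 1.1 kcal/mol away, inside the margin.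

How often such an estimate holds was counted on some computed cases of the class; for further cases it may hold less often.

On the same geometries the more reliable ωB97M-V/def2-TZVP gives this step a reaction energy of -49.5 kcal/mol.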